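`C=CC[N:9]=[N+:5]=[N-:7].C[C:2]#[C:6]Br>>C=CC[n:9]1[n:5][n:7][c:6](Br)[c:2]1C`

`CC(C)(C)[N:9]=[N+:5]=[N-:7].C[C:2]#[C:6]Br>>CC(C)(C)[n:9]1[n:5][n:7][c:6](Br)[c:2]1C`

The two reactions drawn here belong to one class: read from left to right, each is a 1,3-dipolar cycloaddition of an azide to an alkyne.

The single change between the two structures is the group on N9: an allyl group in the allyl member, a tert-butyl group in the tert-butyl member. In the allyl member a methylene carbon links N9 to a vinyl end, whose carbon-carbon double bond stands apart from the reacting atoms and is unchanged in the product; in the tert-butyl member a quaternary carbon bearing three methyl groups is bonded to N9. Each azide is a chain of three nitrogens, N9, N5 and N7, with N5 formally positive and N7 formally negative. The partner is the same in both reactions: an alkyne whose C2 bears a methyl group and whose C6 bears a bromine atom. In both reactions two bonds form, N9-C2 and N7-C6, and no bond is drawn as breaking; the C2-C6 triple bond becomes a ring bond, as does N5-N7. The varied group stands directly on a reacting atom, N9, one that takes on a new bond. Each product is a triazole, a five-membered ring of N9, N5, N7, C6 and C2.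

Both kinds of energy rest on the geometries computed at B3LYP-D3(BJ)/def2-SVP, and the harmonic frequencies are computed there too; either member's barrier starts from the separated molecules; two barriers that lie 1.0 kcal/mol or less apart count as too close to call; every barrier below is computed at B3LYP-D3(BJ)/def2-SVP in the gas phase; zero-point-corrected means that the zero-point energy of the harmonic vibrations is added to the electronic energy. For the allyl member the barrier in electronic energy is 15.1 kcal/mol, for the tert-butyl member it is 17.6 kcal/mol; the gap is 2.5 kcal/mol, and the lower barrier is the allyl member's. In the zero-point-corrected energy the barrier is 15.9 kcal/mol for the allyl member and 18.4 kcal/mol for the tert-butyl member; between the two lies a gap of 2.5 kcal/mol, the allyl member being the lower. The allyl member's barrier moves by +0.8 kcal/mol from electronic energy to the zero-point-corrected energy, the tert-butyl member's by +0.8 kcal/mol: taken as the tert-butyl member's barrier less the allyl member's, the gap is +2.5 kcal/mol before the change and after, the same to the tenth. Among 420 counted pairs that 327 reactions of the class form, the same change of the kind of energy moves a barrier by 0.7 kcal/mol in the median and a pair's gap by 0.1 kcal/mol, sizes without sign; eight of ten gaps move by 0.2 kcal/mol or less; the order that is called in electronic energy, in 226 pairs, stands in the zero-point-corrected energy in 208, is turned round in none and is too close to call in 18; this pair is among those counted. For a further pair of this class, the gap in the zero-point-corrected energy is usually found within 0.2 kcal/mol of the gap in electronic energy; a barrier by itself moves by 0.7 kcal/mol in the median, at least twice as far as a gap (0.1 kcal/mol); the 0.2 kcal/mol comes from the spread of the gaps' moves and says nothing of the error of the harmonic treatment. The gap of this pair moves by 0.0 kcal/mol, which lies within the 0.2 kcal/mol that covers eight cases of ten; the allyl member has the lower barrier in electronic energy and in the zero-point-corrected energy alike: the order holds.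

How often such an estimate holds was counted on some computed cases of the class; for further cases it may hold less often.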